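`[CH2:8]=[N+:5]=[N-:6].CC/[CH:1]=[CH:7]/[N+](=O)[O-]>>CC[C@H:1]1[N:6]=[N:5][CH2:8][C@@H:7]1[N+](=O)[O-]`

`[CH2:8]=[N+:5]=[N-:6].CC(C)(C)/[CH:1]=[CH:7]/[N+](=O)[O-]>>CC(C)(C)[C@@H:1]1[N:6]=[N:5][CH2:8][C@H:7]1[N+](=O)[O-]`

Each of the two reactions drawn here, read from left to right, is a 1,3-dipolar cycloaddition of a diazo compound to an alkene.

The single change between the two structures lies on C1 of the alkene: the ethyl member carries an ethyl group there, the tert-butyl member a tert-butyl group. Everything else in the drawing is shared. One partner in both members is diazomethane, a chain of the methylene carbon C8, the central nitrogen N5 and the terminal nitrogen N6, with a positive formal charge on N5 and a negative one on N6. The other partner is a nitroalkene whose double bond joins C1 to C7; C7 bears the nitro group and one hydrogen, C1 bears the varied group and one hydrogen, and these two groups stand trans across C1-C7. In both members two bonds form, C8-C7 and N6-C1, and no bond is drawn as broken outright. C1-C7 drops to a single bond, and C8-N5 drops to a single bond. The varied group sits directly on a reacting atom, C1, which gains the new bond to N6. Each product is a five-membered ring of C1, N6, N5, C8 and C7, with a double bond between N6 and N5, the nitro group on C7 and the varied group on C1.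

Both members' barriers are counted from the separated molecules; the geometries come from B3LYP-D3(BJ)/def2-SVP for both levels; which barrier is the lower is said only for gaps over 1.0 kcal/mol; all barriers here are electronic energies in the gas phase.

For the ethyl member the barrier at B3LYP/def2-SVP is 16.1 kcal/mol, for the tert-butyl member it is 17.6 kcal/mol: the ethyl member has the lower one, by 1.5 kcal/mol.

At B3LYP-D3(BJ)/def2-SVP the calculation gives 9.6 kcal/mol for the ethyl member and 9.5 kcal/mol for the tert-butyl member: 0.1 kcal/mol apart, and so too close to call.

The barriers move by -6.5 kcal/mol for the ethyl member and by -8.1 kcal/mol for the tert-butyl member between B3LYP/def2-SVP and B3LYP-D3(BJ)/def2-SVP; with its sign, as the tert-butyl member's barrier less the ethyl member's, the gap reads +1.5 kcal/mol and then -0.1 kcal/mol: a move of 1.6 kcal/mol.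

Taking the counted pairs of the class together, 122 pairs of 139 reactions, a single barrier moves by a median of 7.0 kcal/mol, the gap of a pair by a median of 0.5 kcal/mol, signs left aside; eight of ten gaps keep within 1.1 kcal/mol; the order that is called at B3LYP/def2-SVP, in 102 pairs, stands at B3LYP-D3(BJ)/def2-SVP in 97, is turned round in none and is too close to call in 5; this pair is among those counted.

Where a further pair of the class comes in, the estimate of the gap at B3LYP-D3(BJ)/def2-SVP is the gap at B3LYP/def2-SVP, to within 1.1 kcal/mol in eight cases of ten; against a gap's 0.5 kcal/mol, a barrier's own median move is 7.0 kcal/mol: twice as much or more; the 1.1 kcal/mol comes from the spread of the gaps' moves and holds nothing of the error of either level.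

Here the gap moves by 1.6 kcal/mol and so lies beyond the 1.1 kcal/mol that eight of ten keep; the pair's order, called at B3LYP/def2-SVP, comes too close to call at B3LYP-D3(BJ)/def2-SVP.

How often such an estimate holds was counted on some computed cases of the class; for further cases it may hold less often.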